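I begin with what the forecaster could see. It had the structures and the bonds that change. It had no number of the calculation.

Here is the step as drawn: `CN1CCN(Cc2ccc(Nc3ncc(Cl)c(N[c:11]4[cH:13][cH:9][c:7]([O:3][CH2:1][CH:6]=[CH2:10])[cH:4][c:8]4S(=O)(=O)N4CCCC4)n3)cc2)CC1>>CN1CCN(Cc2ccc(Nc3ncc(Cl)c(N[C:11]4=[C:8](S(=O)(=O)N5CCCC5)[C@@H:4]([CH2:10][CH:6]=[CH2:1])[C:7](=[O:3])[CH:9]=[CH:13]4)n3)cc2)CC1`.

What happens here is a Claisen shift of an allyl aryl ether.

I read the labels first. In the reactant, O3 links the ring carbon C7 to C1 of the allyl group. C6 is the middle carbon of that group, and C10 is its far end. The ring carbon C4 sits between C7 and C8. C8 bears the sulfonyl group, and C11 bears the amino nitrogen. Two bonds are drawn as changing: C10-C4 forms and C1-O3 breaks. I look at the product next. There, C6-C1 is a double bond and C10-C6 is a single bond. O3-C7 is a double bond. The ring has double bonds at C9-C13 and C11-C8, and C4 carries a hydrogen and the allyl group.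

Now the forecast. The forecaster reasoned that the barrier must pay for giving up the benzene ring. It thought the new carbonyl at C7 would repay that only in part. It expected the sulfonyl group beside C4 to hinder the incoming allyl end. It also expected that group to make C4 more receptive and to stabilize the dienone. The forecaster judged that these effects would roughly cancel.

The forecaster pictured a loose transition state, with bond breaking running ahead of bond formation. It expected C1-O3 to be strongly stretched. It expected C10-C4 to remain long, and it thought the sulfonyl group might keep that bond slightly longer.

I turn to the calculation.

The source of both geometries and energies is OrbMol v2, which is a neural network potential.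

The scale is gas-phase electronic energy, from the path's first minimum.

I take the height of the saddle point first. The computation yields a 37.5 kcal/mol barrier. The barrier is that of one initial conformer.

The blind guess of 37.0 kcal/mol for the barrier was 0.5 kcal/mol too low.

For the whole step, I note a reaction energy that comes to 8.3 kcal/mol between the two end minima.

Next come the bonds. The bond orders are Wiberg's, by GFN2-xTB.

I go round the ring. The saddle point shows C7-C4 with a bond order of 1.20 at the saddle point, C8-C4 with a bond order of 1.24 and C7-C9 with a bond order of 1.18. Further round come C9-C13 with a bond order of 1.62, C13-C11 with a bond order of 1.24 and C11-C8 with a bond order of 1.52. The oxygen has O3-C7 with a bond order of 1.44. The allyl fragment has C6-C1 with a bond order of 1.48 and C10-C6 with a bond order of 1.45.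

Now I take the forming bond. The product has C10-C4 measuring 1.56 Å at the product end. The saddle point has C10-C4 of length 2.15 Å at the transition state and C10-C4 with a bond order of 0.35.

The guess of 2.32 Å for C10-C4 proved 0.17 Å too long.

That leaves the breaking bond. The reactant has C1-O3 of length 1.44 Å at the reactant end of the path. The saddle point has C1-O3 of length 2.07 Å in the transition state and C1-O3 with a bond order of 0.32.

The forecast of 2.10 Å for C1-O3 came out 0.03 Å too long. The potential was fitted to ωB97M-V in def2-TZVPD. To match DFT on similar steps, the energy of the saddle point was lowered by three tenths of a kcal/mol.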